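I start from the drawing, and I write it out: `CC/[CH:8]=[N+:6](\C)[CH2-:9].C[CH:1]=[CH2:3]>>CC[C@H:8]1[N:6](C)[CH2:9][CH2:3][C@H:1]1C`. The forecaster thought that this ylide would be high-lying and very nucleophilic. It reasoned that the dipole would have no stabilising group at either terminus, just an ethyl group on C8 and a methyl group on the nitrogen.

Now I pin down what the drawing says. The step drawn here, read from left to right, is a 1,3-dipolar cycloaddition of an azomethine ylide to an alkene. Partner A is `[CH2-:9]/[N+:6](C)=[CH:8]/CC`, which bears N6, C8 and C9, and partner B is `[CH2:3]=[CH:1]C`, which bears C1 and C3.

I read the atoms one by one. N6 carries a methyl group and the formal plus charge. C8 carries the ethyl group. C9 is a methylene end with the formal minus charge. In partner B, C1 carries the methyl group and C3 is a methylene end. Two bonds form: C8-C1 and C9-C3. C8-N6 drops to a single bond, and so does C1-C3. The product ring holds five atoms: N6, C8, C1, C3 and C9. That much is settled by the structures alone.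

Next comes the height of the barrier, and I stay with the forecaster for now. The orbital gap between the partners should be small. The forecaster argued that partner B would offer no electron-withdrawing group to pull the ylide in, so the barrier should be low yet not vanishing.

Then the two new bonds. The forecaster expected C9-C3 to be the shorter and more developed bond, since it would join two unsubstituted ends and C9 should hold the bulk of the ylide's negative charge. The forecaster expected C8-C1 to stay noticeably longer, since an ethyl-bearing carbon would have to meet a methyl-bearing carbon.

Last, the position of the transition state. The forecaster reasoned that a strongly exothermic step would reach its transition state with the partners still largely intact. The forecaster concluded that the transition state would be early.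

I turn to the calculation, and I fix the ground rules at once: here the level is ωB97M-V/def2-TZVP//B3LYP-D3(BJ)/def2-SVP in the gas phase, energies are told in electronic energy and a barrier is measured from the complex of the two partners, save where something else is named. I take the frontier orbitals in order. Partner A has the HOMO of partner A at -4.0 eV at B3LYP-D3(BJ)/def2-SVP and the LUMO of partner A at 0.0 eV at B3LYP-D3(BJ)/def2-SVP. Partner B has the HOMO of partner B at -7.0 eV at B3LYP-D3(BJ)/def2-SVP and the LUMO of partner B at 0.4 eV at B3LYP-D3(BJ)/def2-SVP. The gap from the HOMO of partner B to the LUMO of partner A at B3LYP-D3(BJ)/def2-SVP, 7.0 eV, is larger than the gap from the HOMO of partner A to the LUMO of partner B at B3LYP-D3(BJ)/def2-SVP, 4.4 eV.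

Now the energies. For the whole step, the calculation arrives at a reaction energy of -68.2 kcal/mol between the minima at the two ends of the path, in electronic energy at ωB97M-V/def2-TZVP//B3LYP-D3(BJ)/def2-SVP in the gas phase. For the climb itself, it arrives at a 2.5 kcal/mol barrier above the complex of the two partners, in electronic energy at ωB97M-V/def2-TZVP//B3LYP-D3(BJ)/def2-SVP in the gas phase. The blind forecast of 13.0 kcal/mol for the barrier in electronic energy above the complex of the two partners at ωB97M-V/def2-TZVP//B3LYP-D3(BJ)/def2-SVP in the gas phase turned out 10.5 kcal/mol too high.

I move on to the geometry. The optimised saddle point has a C8-C1 distance of 2.55 Å at the transition state. The forecast of 2.40 Å for C8-C1 turned out 0.15 Å too short, which counts as a hit. Its partner in the ring closure comes in with a C9-C3 distance of 2.51 Å. The forecast of 2.18 Å for C9-C3 turned out 0.33 Å too short. I put the two side by side: C9-C3 at the transition state, 2.51 Å, is shorter than C8-C1, 2.55 Å. The finished ring then has a C8-C1 distance of 1.57 Å at the product end of the path and a C9-C3 distance of 1.55 Å.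

Lengths are one thing; now I want the electrons. Charges are IAO charges and bond orders are Wiberg bond orders in the IAO basis, at B3LYP-D3(BJ)/def2-SVP. On the ylide carbons I set -0.19 e on C8 at the reactant end of the path beside -0.14 e on C8 at the transition state. The other terminus has -0.37 e on C9 at the reactant end of the path beside -0.31 e on C9 at the transition state. On the alkene carbons I read -0.13 e on C1 at the reactant end of the path beside -0.15 e on C1 at the transition state, then -0.30 e on C3 at the reactant end of the path beside -0.32 e on C3 at the transition state. Across the pair, partner A has given up 0.12 e of charge at the transition state, and partner B has taken up 0.12 e of charge at the transition state.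

Now the bonds themselves. The new contacts show C8-C1 with a bond order of 0.22 at the transition state and C9-C3 with a bond order of 0.24. Among the bonds already present I note C8-N6 with a bond order of 1.33, C1-C3 with a bond order of 1.70 and C9-N6 with a bond order of 1.32.

How far along is each new bond? C8-C1 has covered 18% of the way to its product bond order, and C9-C3 has covered 19% of the way to its product bond order. Averaged, the two forming bonds have made 19% of their change in bond order on average. I also note a synchronicity of 0.96 at the transition state. At the transition state, C9-C3 and C8-C1 are about equally far along. Along the path the bonds change in one stage. The blind forecast that the transition state would be early holds: this is an early transition state.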